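In the reaction `[CH:7]#[N+:4][S-:9].COC(=O)[C:1]#[C:8]C(F)(F)F>>COC(=O)[c:1]1[s:9][n:4][cH:7][c:8]1C(F)(F)F`, the two bonds to be made are C7-C8 and S9-C1, and the bonds that give up a share of their order are the triple bonds C7-N4 and C8-C1, each of which remains a bond between the same two atoms. As drawn, from left to right, this step is a 1,3-dipolar cycloaddition of a nitrile sulfide to an alkyne. The nitrile sulfide `[CH:7]#[N+:4][S-:9]` is a chain of three heavy atoms. C7 bears one hydrogen and is triple-bonded to N4; N4 carries the formal positive charge; S9, singly bonded to N4, ends the chain and carries the formal negative charge. The two ends of this chain, C7 and S9, are the atoms that take up new bonds, and N4 stays bonded to the same two atoms throughout. In the alkyne `COC(=O)[C:1]#[C:8]C(F)(F)F`, both carbons of the triple bond are substituted and neither bears hydrogen. C1 bears the methyl ester group, attached through its carbonyl carbon, and C8 bears the trifluoromethyl group. The ester oxygens and the three fluorine atoms take no part in the bond changes as drawn. The pairing of the ends is specific: C7 joins C8, the carbon with the trifluoromethyl group, and S9 joins C1, the carbon with the ester group. The product `COC(=O)[c:1]1[s:9][n:4][cH:7][c:8]1C(F)(F)F` is one neutral molecule without formal charges, holding every atom of both reactants. New in it is a five-membered isothiazole ring of C1, S9, N4, C7 and C8, in which C7 keeps its hydrogen and the ester and trifluoromethyl groups stand on neighbouring ring atoms. On geometries from B3LYP-D3(BJ)/def2-SVP throughout: electronic energies in the gas phase, with barriers from the complex of the two partners. From the separated molecules this step's barrier at B3LYP-D3(BJ)/def2-SVP reads 1.5 kcal/mol; they first bind to a complex 6.9 kcal/mol below them, and from that complex the barriers here are counted. One caution: in a basis of this size each partner borrows the other's basis functions once the two are close, which lowers the complex and the transition state by a few kcal/mol against the separated molecules (basis-set superposition). At B3LYP-D3(BJ)/def2-SVP this step's barrier is 8.4 kcal/mol, at B3LYP-D3(BJ)/def2-TZVP 8.8 kcal/mol: a move by +0.4 kcal/mol. That move has a median of +0.5 kcal/mol in its class (363 steps computed alike) and runs from -0.4 kcal/mol to +1.0 kcal/mol in eight of ten: this step lies inside that span. The class's median move, +0.5 kcal/mol, is small: what counts on a next step of this class computed alike is the allowance: the barrier at B3LYP-D3(BJ)/def2-SVP with the median added came within 0.9 kcal/mol of the barrier at B3LYP-D3(BJ)/def2-TZVP in eight of ten or more of these steps. This step's own sum, 8.9 kcal/mol, misses its barrier at B3LYP-D3(BJ)/def2-TZVP by 0.1 kcal/mol: within the allowance; with nothing added the two barriers lie 0.4 kcal/mol apart; this step is one of the 363 steps counted.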